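Notes to self on the fork between `N[C:4](=[O:8])[OH:5]` and `[CH2:10]=[CH:1][O:3]C`. What sits where, as drawn: in the acid, C4 carries an amino group, a doubly bonded oxygen O8 and a hydroxyl oxygen O5. In the enol ether, C1 carries the methoxy oxygen O3 and one hydrogen, H1, and is doubly bonded to the terminal methylene carbon C10. Every channel gives one molecule, and in each the reacting atoms form a ring of four atoms at the transition state.

The fork, in bonds. In channel 3, `N[C:4](=O)[OH:5].CO[CH:1]=[CH2:10]>>CO[CH:1]([OH:5])[CH2:10][C:4](N)=O`, C10-C4 forms, C1-O5 forms and C4-O5 breaks; C1-C10 drops to a single bond. In channel 2, `N[C:4](O)=[O:8].C=[CH:1][O:3]C>>C=[CH:1][O:8][C:4](N)(O)[O:3]C`, O3-C4 forms, C1-O8 forms and C1-O3 breaks; C4-O8 drops to a single bond. In channel 1, `N[C:4](O)=[O:8].C=[CH:1]OC>>C=[C:1](OC)[O:8][CH:4](N)O`, C4-H1 forms, C1-O8 forms and C1-H1 breaks; again C4-O8 drops to a single bond.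

What one would guess from the drawings alone. The forecaster reasoned that in channel 3 the methoxy group makes C10 nucleophilic toward C4, and that the same group would stabilise positive character at C1 as O5 arrives. It thought that C4-O5 was the weakest bond on offer, so the forecaster expected that channel 3 would have the smallest barrier. For channel 1 the forecaster argued that taking H1 off C1 as a hydride-like fragment would run against the polarity of the enol ether, and that the vinylic bond to hydrogen should be strong. It expected the small, mobile hydrogen to help somewhat in a four-centre array. For channel 2 the forecaster judged that C1-O3 would be strengthened by conjugation, and that with no mobile hydrogen this exchange should have the largest barrier of the three.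

Before any look at the saddle points, a definition: by bond order is meant the Wiberg bond order in the IAO basis, by charge the IAO charge, at B3LYP-D3(BJ)/def2-SVP on the data set's geometries. For channel 3: C10-C4 has made 70% of its change in bond order at the transition state of channel 3, C1-O5 has made 23% of its change in bond order, and C4-O5 has made 41% of its change in bond order. Set side by side: at the transition state of channel 3, C10-C4 is further along than C1-O5, and at the transition state of channel 3, C10-C4 is further along than C4-O5. The charges there come out as -0.37 e on C10 at the transition state of channel 3 and 0.27 e on C1. For channel 2: O3-C4 has made 67% of its change in bond order at the transition state of channel 2, C1-O8 has made 47% of its change in bond order, and C1-O3 has made 48% of its change in bond order. For channel 1: C4-H1 has made 24% of its change in bond order at the transition state of channel 1, C1-O8 has made 80% of its change in bond order, and C1-H1 has made 37% of its change in bond order. The comparison for channel 1: at the transition state of channel 1, C4-H1 is less advanced than C1-O8, and at the transition state of channel 1, C1-O8 is further along than C1-H1. The migrating hydrogen carries -0.01 e on H1 at the transition state of channel 1. On position: the transition state is central in all three channels.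

Now energies, with the convention written down once: the level is B3LYP-D3/TZVP in the gas phase and the energies are given in electronic energy, unless something else is named; a barrier is counted from the separate reactants, each as the data set optimised it on its own. The energies are the RGD1 data set's own, at B3LYP-D3/TZVP; the set assigned each saddle point to its reaction with a trained classifier and reports no path followed from any of them at a DFT level; bond orders and charges are ours, at B3LYP-D3(BJ)/def2-SVP on the data set's geometries. On the ranking of the three barriers: the blind forecast that the barriers would rise in the order channel 3, channel 1 and channel 2 does not hold: in rising order of the barrier in electronic energy at B3LYP-D3/TZVP in the gas phase (above the separate reactants, each as the data set optimised it on its own): channel 3, 46.1 kcal/mol; channel 2, 69.4 kcal/mol; channel 1, 79.1 kcal/mol. The calculation gives the gap to the runner-up: the barrier in electronic energy at B3LYP-D3/TZVP in the gas phase (above the separate reactants, each as the data set optimised it on its own) of channel 3 lies 23.3 kcal/mol below that of channel 2. The verdict as far as this set goes: channel 3 is favoured over channel 2, of the channels that the data set holds from this reactant. Does the reaction energy go along with the barrier here? Among the three channels, the reaction energy rises with the barrier in electronic energy at B3LYP-D3/TZVP in the gas phase.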